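Keep the ends of each partner straight, since everything here hangs on them. The first partner is `c1ccc([C:6]#[N+:5][S-:4])cc1`. A phenyl ring sits on C6, C6 is triply bonded to N5, and N5 is bonded to S4. N5 has a formal plus charge, S4 has a formal minus charge, and S4 has no substituent at all. So this partner has two reactive ends, a carbon with an aryl group on it and a bare sulfur. The second partner is `C[C:2]#[C:8]c1ccoc1`. C2 and C8 are the two carbons of the triple bond, with a methyl group on C2 and a furan ring on C8. This partner also has two ends, and they carry very different groups.

Two ends against two ends gives two ways to pair them, and two bonds form on each path. Path 1 is drawn as `c1ccc([C:6]#[N+:5][S-:4])cc1.C[C:2]#[C:8]c1ccoc1>>C[c:2]1[c:6](-c2ccccc2)[n:5][s:4][c:8]1-c1ccoc1`. Here C6-C2 forms and S4-C8 forms, which leaves the phenyl ring next to the methyl group and the furan ring next to the sulfur. Path 2 is drawn as `c1ccc([C:6]#[N+:5][S-:4])cc1.C[C:2]#[C:8]c1ccoc1>>C[c:2]1[s:4][n:5][c:6](-c2ccccc2)[c:8]1-c1ccoc1`. Here C6-C8 forms and S4-C2 forms, which leaves the phenyl ring next to the furan ring and the methyl group next to the sulfur. Either product is a five-membered ring with sulfur and nitrogen side by side, and the two products differ only in which neighbours the groups get.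

Now the forecast made from the structures alone. The forecaster pictured S4 as a soft, electron-rich end and expected the low-lying vacant orbital to sit mostly on C6. It reasoned that the furan ring on C8 would push the largest coefficient of the occupied frontier orbital out to C2. The forecaster reasoned that C6 should pair with C2 and that S4 should pair with C8. It argued that C8 could best stabilise any developing positive or radical character through the furan ring. The forecaster thought that phenyl and furan rings side by side would be a burden on path 2. The forecaster judged that a methyl group beside the phenyl ring would spare path 1 that burden. The forecaster expected that path 1 would have the lower barrier. The forecaster reasoned that the internal alkyne and the moderate electronic difference between the methyl group and the furan ring should limit the gap between the paths.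

Unless something else is named, an energy here is an electronic energy at ωB97M-V/def2-TZVP on geometries from B3LYP-D3(BJ)/def2-SVP in the gas phase and a barrier is counted from the separated molecules. On the order of the two paths, the blind forecast that path 1 would have the lower barrier does not hold: the barrier in electronic energy above the separated molecules at ωB97M-V/def2-TZVP//B3LYP-D3(BJ)/def2-SVP in the gas phase on path 2, 12.3 kcal/mol, is lower than that on path 1, 15.1 kcal/mol. The blind forecast of 2.5 kcal/mol for the gap by which path 1 would lie below the other, both barriers taken in electronic energy above the separated molecules at ωB97M-V/def2-TZVP//B3LYP-D3(BJ)/def2-SVP in the gas phase, came out 5.3 kcal/mol too large.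

How far have the new bonds come at each saddle point? For that question, note that by bond order is meant the Wiberg bond order in the IAO basis, at B3LYP-D3(BJ)/def2-SVP. Path 1 reaches its saddle point with lengths of 2.32 Å for C6-C2 and 2.70 Å for S4-C8 at the transition state of path 1. C6-C2 has covered 19% of the way to its product bond order, and S4-C8 has covered 20% of the way to its product bond order. At the transition state of path 1, S4-C8 and C6-C2 are about equally far along.

Same questions for the other pairing. Path 2 reaches its saddle point with lengths of 2.35 Å for C6-C8 and 2.57 Å for S4-C2 at the transition state of path 2. C6-C8 has covered 19% of the way to its product bond order, and S4-C2 has covered 24% of the way to its product bond order. For the position along the path, the transition state is early in both paths.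

Now the two paths side by side. Path 2 is favoured over path 1, of the paths computed. In numbers, the barrier in electronic energy above the separated molecules at ωB97M-V/def2-TZVP//B3LYP-D3(BJ)/def2-SVP in the gas phase of path 1 lies 2.8 kcal/mol above that of path 2.

What about the far end of each path? The products are isomers, with the same ring and the same three groups. The reaction energy in electronic energy between the separate, relaxed molecules of the two sides at ωB97M-V/def2-TZVP//B3LYP-D3(BJ)/def2-SVP in the gas phase on path 2, -83.2 kcal/mol, and that on path 1, -82.4 kcal/mol, are about the same.

A second pair of barriers belongs in these notes: the barrier in electronic energy above the separated molecules at B3LYP-D3(BJ)/def2-SVP in the gas phase on path 2, 9.1 kcal/mol, is lower than that on path 1, 11.3 kcal/mol.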